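`CC(=O)O/[CH:6]=[CH:4]/[CH:7]=[CH2:5].C[C:1](c1ccccc1)=[S:9]>>CC(=O)O[C@H:6]1[CH:4]=[CH:7][CH2:5][C@:1](C)(c2ccccc2)[S:9]1`

`CC(=O)O/[CH:6]=[CH:4]/[CH:7]=[CH2:5].C[C:1](c1ccco1)=[S:9]>>CC(=O)O[C@H:6]1[CH:4]=[CH:7][CH2:5][C@:1](C)(c2ccco2)[S:9]1`

Each of the two reactions drawn here, read from left to right, is a hetero-Diels-Alder reaction of a diene with a thiocarbonyl compound.

The single change between the two: the phenyl member has a phenyl ring on C1 of the thioketone, and the 2-furyl member has a 2-furyl ring on that same carbon, joined through the ring carbon next to the furan oxygen. The rest of the drawing is shared, so one pass covers both. The diene is a chain of four carbons, C6, C4, C7, C5, with double bonds C4-C6 and C5-C7 and a single bond C7-C4 between them. C6 carries an acetoxy group through oxygen, and C5 is a plain methylene end. In the thioketone, C1 holds a methyl group, the varied ring and a double bond to sulfur, S9.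

Two bonds form: C5-C1 and C6-S9. No bond breaks. C1-S9, C4-C6 and C5-C7 each drop to a single bond, and C7-C4 rises to a double bond. The varied group therefore sits directly on a reacting atom: C1 is one end of the new bond C5-C1.

Each product is a dihydrothiopyran, a ring of six atoms running S9, C1, C5, C7, C4, C6, with one double bond, C7-C4. S9 is the ring's heteroatom, flanked by C1 and C6. C6 bears the acetoxy group, and C1 bears the methyl group and the phenyl or 2-furyl ring. Both C1 and C6 are drawn as stereocentres.

A barrier means, for both members, the height above the separated molecules; no structure is optimised anew for the other kind of energy: geometries and harmonic frequencies are those of B3LYP-D3(BJ)/def2-SVP; gaps of 1.0 kcal/mol or less are left uncalled; the level B3LYP-D3(BJ)/def2-SVP and the gas phase apply to every barrier here; to get the zero-point-corrected energy, the harmonic vibrations' zero-point energy is added to the electronic energy.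

The phenyl member's barrier stands at 6.3 kcal/mol and the 2-furyl member's at 7.5 kcal/mol in electronic energy: the phenyl member has the lower barrier, by 1.2 kcal/mol.

In the zero-point-corrected energy the barrier is 7.7 kcal/mol for the phenyl member and 9.0 kcal/mol for the 2-furyl member: the two lie 1.3 kcal/mol apart, and the phenyl member has the lower barrier.

The barriers move by +1.4 kcal/mol for the phenyl member and by +1.5 kcal/mol for the 2-furyl member between electronic energy and the zero-point-corrected energy; the 2-furyl member's barrier less the phenyl member's makes a gap of +1.2 kcal/mol before the change and of +1.3 kcal/mol after, a move of 0.1 kcal/mol.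

Over 80 counted pairs, made of 107 reactions of this class, a gap moves by 0.1 kcal/mol in the median where a barrier moves by 1.3 kcal/mol (sizes alone), and by 0.3 kcal/mol or less in eight pairs of ten; 57 of the pairs have a gap that is called in electronic energy: in the zero-point-corrected energy the order is kept in 57 of these, turned round in none and too close to call in none; this pair is among those counted.

As for a further pair of this class, take the gap in electronic energy as the estimate of the gap in the zero-point-corrected energy, usually to within 0.3 kcal/mol; a barrier by itself moves by 1.3 kcal/mol in the median, at least twice as far as a gap (0.1 kcal/mol); none of these numbers says how accurate the harmonic treatment is.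

Here the gap moves by 0.1 kcal/mol, which is within the allowance of 0.3 kcal/mol; the phenyl member has the lower barrier in electronic energy and in the zero-point-corrected energy alike: the order holds.

How often such an estimate holds was counted on some computed cases of the class; for further cases it may hold less often.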